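`C[S@@:3](=[O:2])[CH2:6][CH2:8]C=O>>C[S:3][OH:2].O=C[CH:8]=[CH2:6]`

`C[S@:3](=[O:2])[CH2:6][CH2:8]c1ccc(Br)cc1>>C[S:3][OH:2].Brc1ccc([CH:8]=[CH2:6])cc1`

The two reactions shown share their class: either one, taken from left to right as drawn, is a sulfoxide syn elimination.

The formyl member and the 4-bromophenyl member differ in one group, the substituent on C8, which gives each member its name. On the left-hand side of each reaction stands a single molecule, a sulfoxide: S3 carries a methyl group and O2, C6 links S3 to C8, and C8 carries H8 and the varied group. On the right-hand side stand two molecules. One has the methyl group on S3, with O2 between S3 and H8. The other is an alkene with C6 as its methylene end and C8 as its substituted end. In both reactions the H8-O2 bond forms, the H8-C8 bond breaks, the C6-S3 bond breaks, and C8-C6 rises to a double bond. The sulfur-oxygen bond is drawn double on the left-hand side and single on the right-hand side. The varied group sits directly on C8, an atom whose bonds change, and it stays there on both sides: the alkene of the formyl member bears the formyl group, and the alkene of the 4-bromophenyl member bears the 4-bromophenyl group.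

Structures are not part of the comparison: reactants and products are those optimised at B3LYP-D3(BJ)/def2-SVP for both levels; gas phase and electronic energy are common to the four reaction energies; a reaction energy is, for both members, the difference between the separate, relaxed molecules of the two sides, left-hand side subtracted from right-hand side; which member has the lower, that is the more negative, reaction energy is said only for differences above 1.0 kcal/mol.

For the reaction energy at B3LYP/def2-SVP the calculation returns 5.3 kcal/mol for the formyl member and 3.8 kcal/mol for the 4-bromophenyl member; the two differ by 1.5 kcal/mol, with the 4-bromophenyl member the lower.

At B3LYP-D3(BJ)/def2-SVP the formyl member shows a reaction energy of 11.4 kcal/mol, the 4-bromophenyl member one of 10.9 kcal/mol, 0.5 kcal/mol from each other: no lower member is named.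

The 4-bromophenyl member's reaction energy less the formyl member's equals the energy of an exchange on paper, in which the 4-bromophenyl member's reaction runs forwards and the formyl member's backwards.

The formyl member's reaction energy shifts by +6.1 kcal/mol between B3LYP/def2-SVP and B3LYP-D3(BJ)/def2-SVP; the 4-bromophenyl member's shifts by +7.1 kcal/mol: the difference goes from -1.5 kcal/mol to -0.5 kcal/mol, a change of 1.0 kcal/mol.

The count for this class covers 74 pairs built from 69 reactions: a pair's difference changes by a median of 0.8 kcal/mol, against 7.0 kcal/mol for a reaction energy alone, both as sizes; in eight pairs out of ten the change is 1.4 kcal/mol or less; a lower member is named at B3LYP/def2-SVP in 57 pairs; at B3LYP-D3(BJ)/def2-SVP that member stays lower in 42, gives way in none, and the call is too close in 15; that count includes this pair.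

If the pair is a new one of this class, carry the difference at B3LYP/def2-SVP over unchanged; eight times out of ten the difference at B3LYP-D3(BJ)/def2-SVP lies within 1.4 kcal/mol of that; in 42 of the 57 ranked pairs the lower member stays the same; one reaction energy alone shifts by 7.0 kcal/mol in the median, at least double the 0.8 kcal/mol of a difference; the accuracy of either level is not what these counts test.

For this pair the rule is off by 1.0 kcal/mol, a miss within the 1.4 kcal/mol that covers eight pairs in ten; at B3LYP/def2-SVP the lower reaction energy belongs to the 4-bromophenyl member; at B3LYP-D3(BJ)/def2-SVP the call is too close.

How often such an estimate holds was counted on some computed cases of the class; for further cases it may hold less often.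

B3LYP-D3(BJ)/def2-SVP puts the reaction energies too low: on the same geometries ωB97M-V/def2-TZVP gives +17.4 kcal/mol for the formyl member and +18.2 kcal/mol for the 4-bromophenyl member.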